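At the reactant end of the path, before any bond has started to change, what is there? Two molecules, the nitrone `CC(C)(C)/[CH:2]=[N+:4](/C)[O-:1]` and the alkyne `CC(=O)[C:9]#[CH:5]`, and the whole change from them to the ring compound reads `CC(C)(C)/[CH:2]=[N+:4](/C)[O-:1].CC(=O)[C:9]#[CH:5]>>CC(=O)[C:9]1=[CH:5][O:1][N:4](C)[C@H:2]1C(C)(C)C`.

The step drawn here, read from left to right, is a 1,3-dipolar cycloaddition of a nitrone to an alkyne.

What does the nitrone bring to the step? Its reacting atoms are the chain O1, N4, C2. O1 carries the formal negative charge and is bonded to N4 alone. N4 carries the formal positive charge, holds a methyl group, and is joined to C2 by a double bond. C2 holds one hydrogen and a tert-butyl group, whose quaternary carbon is the direct neighbour of C2.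

What does the alkyne bring? Its reacting atoms are C9 and C5, joined by a triple bond. C5 is the terminal carbon and holds one hydrogen. C9 holds an acetyl group, and the carbonyl carbon of that group is the direct neighbour of C9.

Which atom meets which? In the drawn product C2 is bonded to C9, and O1 is bonded to C5. C2-C9 forms and O1-C5 forms: two bonds, each joining one end of the nitrone chain to one end of the alkyne. No bond between two atoms of either molecule is gone in the product.

What becomes of the bonds already there? C2-N4 drops to a single bond. C9-C5 drops to a double bond. N4 and O1 stay bonded to each other, by a single line on both sides of the arrow, and the formal charges on both atoms are gone in the product.

What stands around these atoms in the product? The ring runs from C2 to C9, on to C5, O1 and N4, and back to C2. C5 keeps its hydrogen and C9 its acetyl group, and these two carbons share the ring's one double bond. N4 keeps its methyl group. C2 now has four different neighbours: its hydrogen, the tert-butyl group, N4 and C9. The drawn product gives this centre a defined configuration. The tert-butyl group on C2 and the acetyl group on C9 stand on neighbouring ring atoms, and C5 is bonded to the ring oxygen.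

And between the two ends of the path? At the saddle point the reacting atoms C2, C9, C5, O1 and N4 form a ring of five atoms.

Energies are electronic, at B3LYP-D3(BJ)/def2-SVP in the gas phase, counted from the complex of the two partners; how far a bond has come means the share made of its change in Wiberg bond order between the path's two ends. This step's barrier is 13.3 kcal/mol and its reaction energy -49.6 kcal/mol. The saddle point has C2-C9 at 2.43 Å (bond order 0.23) and O1-C5 at 1.91 Å (bond order 0.42).

30%: so far, on the mean, the two forming bonds have come at the saddle point; over 223 steps of the class, computed alike, the median is 31%, and the middle eight tenths run from 28% to 33%: this step lies inside that span. Cut in two at their median reaction energy, -43.3 kcal/mol, these steps part so: the more downhill half has its saddle points at a median of 29%, the other half at 32%: in this class the bonds have come less far at the saddle points of the more downhill steps; this step is of the more downhill half. Three classes computed alike, in the order of their median reaction energies, each with that median and with the median of how far the bonds have come at its saddle points: this step's own class, 223 steps: -43.3 kcal/mol, 31%; 32 steps of the kind a cycloreversion of a primary ozonide to a carbonyl oxide and a carbonyl compound: -10.1 kcal/mol, 54%; 508 steps of the kind a [1,5]-sigmatropic hydrogen shift: -3.4 kcal/mol, 49%. In this step's class the bonds have come within 3 points of the class's median in eight of ten or more of the steps: so much to allow for on a next step of the class; less far the more downhill that next step is.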